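Which bonds have to be made and broken to turn these two molecules into one ring: `C/[N+:7]([CH2-:8])=[CH:6]/C#N.O=[N+]([O-])[CH:1]=[CH2:9]>>C[N:7]1[CH2:8][CH2:9][C@@H:1]([N+](=O)[O-])[C@@H:6]1C#N`?

Two bonds have to be made, C6-C1 and C8-C9. The step drawn here, read from left to right, is a 1,3-dipolar cycloaddition of an azomethine ylide to an alkene.

Let us read the left side atom by atom. In the ylide, N7 carries a formal positive charge and a methyl group. C8, a methylene end bonded to N7, carries a formal negative charge. C6 is doubly bonded to N7 and bears the cyano group. The other molecule is nitroethene: C1 bears the nitro group and is doubly bonded to C9, a methylene end.

Now the right side, which holds a single molecule, a five-membered ring of N7, C8, C9, C1 and C6. The new bond C8-C9 links the two methylene ends. The new bond C6-C1 links the carbon bearing the cyano group to the carbon bearing the nitro group. What is given up is double-bond character: C1-C9 drops to a single bond, and the carbon-nitrogen double bond of the ylide is drawn as a single bond in the ring. No atom leaves; each one of both molecules ends up in the product. The formal charges on N7 and C8 are gone. C1 and C6 are stereocentres in the product, and the drawing fixes the configuration at each.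

The level is B3LYP-D3(BJ)/def2-SVP in the gas phase, for geometries and harmonic frequencies too; each reaction energy is the difference between the separate, relaxed molecules of the two sides: what the product side has, less what the reactant side has; in this class two molecules become one; each species counts as an ideal gas at 1 atm, 298.15 K. This step's reaction energy is -59.1 kcal/mol in electronic energy and -40.3 kcal/mol in free energy: a correction of +18.8 kcal/mol. The entropy term alone comes to +14.9 kcal/mol: the product is one molecule where two moved and turned freely, and that motion is now vibration; the remaining +3.9 kcal/mol of the correction comes from zero-point energy and thermal enthalpy. Across all classes, over 22,021 computed steps in which two molecules become one (none larger than 28 non-hydrogen atoms), the corrections centre on a median of +18.1 kcal/mol, with four in five between +16.1 kcal/mol and +19.7 kcal/mol; without a class to go by, the estimate is the electronic reaction energy plus 18.1 kcal/mol, give or take 2.0 kcal/mol. That margin comes from the classes counted, most of them cycloadditions, and does not hold for every class: many steps that join two molecules add only about 15 kcal/mol. Among 449 counted steps of this class the median correction is +18.7 kcal/mol; +17.6 kcal/mol to +19.7 kcal/mol holds four in five; the step told here stands inside that range. To estimate the reaction energy in free energy of a further step of this class, add 18.7 kcal/mol to its electronic reaction energy and allow 1.1 kcal/mol (how far that range reaches from its median); the two margins come from how far the corrections scatter; the error of the level itself is in neither. On this step the coarser rule gives -41.0 kcal/mol against -40.3 kcal/mol computed: 0.7 kcal/mol apart, inside the coarser rule's margin of 2.0 kcal/mol. With the class's median instead, -59.1 kcal/mol plus 18.7 kcal/mol makes -40.4 kcal/mol, 0.1 kcal/mol away from the computed -40.3 kcal/mol, inside the class's margin of 1.1 kcal/mol; here the class's rule comes nearer.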